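What barrier and what reaction energy does this step have at each level of theory, on structures optimised at a single level?

Drawn as `FC(F)(F)[C:2]([CH:4]=[CH2:6])=[CH2:7].CN(C)C(=O)C[CH:9]=[O:1]>>CN(C)C(=O)C[C@@H:9]1[CH2:7][C:2](C(F)(F)F)=[CH:4][CH2:6][O:1]1`, the step has to make two bonds, C7-C9 and C6-O1, and no bond is lost outright. C7-C9 joins a methylene end of the diene `[CH2:6]=[CH:4][C:2](=[CH2:7])C(F)(F)F` to the aldehyde carbon of `CN(C)C(=O)C[CH:9]=[O:1]`. C6-O1 joins the other methylene end to the aldehyde oxygen. C2-C4 rises to a double bond, and C7-C2, C4-C6 and C9-O1 each drop to a single bond. The product `CN(C)C(=O)C[C@@H:9]1[CH2:7][C:2](C(F)(F)F)=[CH:4][CH2:6][O:1]1` has a six-membered ring of O1, C9, C7, C2, C4 and C6. The trifluoromethyl group stands on C2, and the dimethylamide group is joined to C9 through a methylene group.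

As drawn, from left to right, this step is a hetero-Diels-Alder reaction of a diene with a heterodienophile.

The saddle point and the minima on both sides were optimised at B3LYP-D3(BJ)/def2-SVP, and every other level is a single point on those structures. At the saddle point, the reacting atoms form a ring of six atoms, and the transition state is exo. How high is the barrier at the level of these geometries? What do the two other levels give for this saddle point, and what shift does each bring?

Unless the sentence names something else, read every energy as electronic energy at B3LYP-D3(BJ)/def2-SVP in the gas phase and every barrier as measured from the separated molecules.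

The geometry's own level comes first, and the step has a barrier of 20.1 kcal/mol at B3LYP-D3(BJ)/def2-SVP in the gas phase, in electronic energy, above the separated molecules. The step as a whole comes with a reaction energy of -31.7 kcal/mol at B3LYP-D3(BJ)/def2-SVP in the gas phase, in electronic energy, between the separate, relaxed molecules of the two sides.

Next comes B3LYP/6-31G(d), and the saddle point now stands at a barrier of 26.8 kcal/mol at B3LYP/6-31G(d)//B3LYP-D3(BJ)/def2-SVP in the gas phase, in electronic energy, above the separated molecules. For the whole step, the same single points give a reaction energy of -25.6 kcal/mol at B3LYP/6-31G(d)//B3LYP-D3(BJ)/def2-SVP in the gas phase, in electronic energy, between the separate, relaxed molecules of the two sides. Going from B3LYP-D3(BJ)/def2-SVP to B3LYP/6-31G(d)//B3LYP-D3(BJ)/def2-SVP, in electronic energy in the gas phase, raises the barrier, counted from the separated molecules, by 6.7 kcal/mol.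

The third level takes another functional and another basis set, M06-2X/def2-TZVP. Its single points give the step a barrier of 26.8 kcal/mol at M06-2X/def2-TZVP//B3LYP-D3(BJ)/def2-SVP in the gas phase, in electronic energy, above the separated molecules. The whole step comes with a reaction energy of -32.2 kcal/mol at M06-2X/def2-TZVP//B3LYP-D3(BJ)/def2-SVP in the gas phase, in electronic energy, between the separate, relaxed molecules of the two sides. Going from B3LYP-D3(BJ)/def2-SVP to M06-2X/def2-TZVP//B3LYP-D3(BJ)/def2-SVP, in electronic energy in the gas phase, raises the barrier, counted from the separated molecules, by 6.7 kcal/mol.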